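The drawing `COC(=O)C[N+:1](=[CH2:9])[O-:8].CNC(=O)[CH:5]=[CH2:3]>>CNC(=O)[C@H:5]1[CH2:9][N:1](CC(=O)OC)[O:8][CH2:3]1` places few groups near the reacting atoms. C9 is a methylene end bonded to N1, and N1 also carries O8 and a chain that ends in the ester group. On the other partner, C5 bears the methylcarbamoyl group and C3 is a bare methylene end.

As drawn, from left to right, this step is a 1,3-dipolar cycloaddition of a nitrone to an alkene.

C9-C5 forms, O8-C3 forms, C9-N1 drops to a single bond and C5-C3 drops to a single bond. The product carries a five-membered ring. The path under discussion runs through an exo transition state, with the amide carbonyl group s-trans to the reacting C5-C3 double bond.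

The forecaster reasoned that the unsubstituted C9 should be open to approach and fairly reactive. It expected the amide group on C5 to lower the alkene's lowest unoccupied orbital. From the structures one would expect a moderate activation energy. The forecaster reasoned that two pi bonds would turn into two sigma bonds. It expected the new ring to cost little, and it expected a strongly exothermic step on the electronic energy surface.

Energies now enter, and here the level is ωB97M-V/def2-TZVP//B3LYP-D3(BJ)/def2-SVP in the gas phase, energies are told in electronic energy and a barrier is measured from the separated molecules, save where something else is named. The saddle point presents a barrier of 9.2 kcal/mol above the separated molecules, in electronic energy at ωB97M-V/def2-TZVP//B3LYP-D3(BJ)/def2-SVP in the gas phase. The blind forecast of 13.0 kcal/mol for the barrier in electronic energy above the separated molecules at ωB97M-V/def2-TZVP//B3LYP-D3(BJ)/def2-SVP in the gas phase was 3.8 kcal/mol too high.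

The discussion can now move through the kinds of energy, one at a time. The zero-point term brings a barrier of 11.1 kcal/mol above the separated molecules, in electronic energy with zero-point energy at ωB97M-V/def2-TZVP//B3LYP-D3(BJ)/def2-SVP in the gas phase. Thermal treatment then yields a barrier of 10.3 kcal/mol above the separated molecules, in enthalpy at ωB97M-V/def2-TZVP//B3LYP-D3(BJ)/def2-SVP in the gas phase.

What comes next is the quantity that enters a rate expression for the step.

The harmonic treatment gives a barrier of 24.4 kcal/mol above the separated molecules, in free energy (harmonic, 1 atm) at ωB97M-V/def2-TZVP//B3LYP-D3(BJ)/def2-SVP in the gas phase. A change of standard state brings a barrier of 22.5 kcal/mol above the separated molecules, in free energy (harmonic, 1 M) at ωB97M-V/def2-TZVP//B3LYP-D3(BJ)/def2-SVP in the gas phase. The treatment of the low modes offers a barrier of 25.2 kcal/mol above the separated molecules, in free energy (low modes after Grimme, 1 atm) at ωB97M-V/def2-TZVP//B3LYP-D3(BJ)/def2-SVP in the gas phase. With both choices made, the saddle point stands at a barrier of 23.3 kcal/mol above the separated molecules, in free energy (low modes after Grimme, 1 M) at ωB97M-V/def2-TZVP//B3LYP-D3(BJ)/def2-SVP in the gas phase.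

The geometries can stay fixed while the method varies: the barrier in electronic energy above the separated molecules in the gas phase, always with the saddle point and the minima on both sides as optimised at B3LYP-D3(BJ)/def2-SVP, comes to 3.4 kcal/mol at B3LYP-D3(BJ)/def2-SVP, 4.4 kcal/mol at M06-2X/6-31G(d), 6.2 kcal/mol at ωB97X-D/def2-SVP, 11.0 kcal/mol at ωB97X-D/def2-TZVP and 9.2 kcal/mol at ωB97M-V/def2-TZVP. Pair by pair, set against B3LYP-D3(BJ)/def2-SVP, M06-2X/6-31G(d)//B3LYP-D3(BJ)/def2-SVP moves the barrier, counted from the separated molecules, by 1.0 kcal/mol: the two values count as about the same; both barriers are in electronic energy in the gas phase. In the second pairing, set against B3LYP-D3(BJ)/def2-SVP, ωB97X-D/def2-SVP//B3LYP-D3(BJ)/def2-SVP raises the barrier, counted from the separated molecules, by 2.8 kcal/mol; both barriers are in electronic energy in the gas phase. In the third, set against B3LYP-D3(BJ)/def2-SVP, ωB97X-D/def2-TZVP//B3LYP-D3(BJ)/def2-SVP raises the barrier, counted from the separated molecules, by 7.6 kcal/mol; both barriers are in electronic energy in the gas phase.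

Continuum media come last, and at B3LYP-D3(BJ)/def2-SVP, in electronic energy, a conductor-like polarizable continuum model of toluene in place of the gas phase raises the barrier, counted from the separated molecules, by 2.2 kcal/mol. In the companion calculation, at B3LYP-D3(BJ)/def2-SVP, in electronic energy, the SMD (solvation model based on density) continuum model of toluene in place of the gas phase raises the barrier, counted from the separated molecules, by 2.0 kcal/mol. The second medium repeats the comparison: at B3LYP-D3(BJ)/def2-SVP, in electronic energy, a conductor-like polarizable continuum model of acetonitrile in place of the gas phase raises the barrier, counted from the separated molecules, by 4.4 kcal/mol. With its other model, at B3LYP-D3(BJ)/def2-SVP, in electronic energy, the SMD (solvation model based on density) continuum model of acetonitrile in place of the gas phase raises the barrier, counted from the separated molecules, by 3.7 kcal/mol.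

The step ends in a reaction energy that comes to -30.3 kcal/mol between the minima at the two ends of the path, in electronic energy at ωB97M-V/def2-TZVP//B3LYP-D3(BJ)/def2-SVP in the gas phase. It also has a reaction energy that comes to -24.8 kcal/mol between the minima at the two ends of the path, in electronic energy at B3LYP-D3(BJ)/def2-SVP in the gas phase. The step further shows a reaction energy that comes to -39.3 kcal/mol between the separate, relaxed molecules of the two sides, in electronic energy at ωB97M-V/def2-TZVP//B3LYP-D3(BJ)/def2-SVP in the gas phase. The blind forecast of -32.0 kcal/mol for the reaction energy in electronic energy between the separate, relaxed molecules of the two sides at ωB97M-V/def2-TZVP//B3LYP-D3(BJ)/def2-SVP in the gas phase was 7.3 kcal/mol too high.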